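This case begins at the reactant end of the path, with one neutral molecule that carries opposite formal charges on two neighbouring atoms. The reaction as drawn, with labels on the reacting atoms, is `C[C-:10]([N+:6](c1ccncc1)=[CH2:3])/[CH:9]=[C:7](/C)[CH3:8]>>C/[C:10]([N:6](c1ccncc1)[CH3:3])=[CH:9]/[C:7](C)=[CH2:8]`. The step drawn here, read from left to right, is a [1,6] shift of hydrogen from a methyl group, cis to the dipole on the far carbon of the vinyl group, to the methylene end of a vinyl azomethine ylide, giving an N-methyl-1-aminodiene.

In the reactant `C[C-:10]([N+:6](c1ccncc1)=[CH2:3])/[CH:9]=[C:7](/C)[CH3:8]`, N6 bears the positive formal charge and is double-bonded to the methylene carbon C3; it also holds the pyridine ring and is bonded to C10. C10 bears the negative formal charge, a methyl group and C9. C9 is double-bonded to C7, and C7 holds two methyl groups, one of which is C8, the carbon that carries H8. The chain from C8 through C7, C9, C10 and N6 to C3 has six atoms, and H8 moves from one end of it to the other.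

Comparing the two sides of the drawing, H8-C3 forms and H8-C8 breaks: one bond forms and one breaks. The drawn structures show the bonds of the chain changing as well. C8-C7 rises to a double bond, C7-C9 drops to a single bond, C9-C10 rises to a double bond and N6-C3 drops to a single bond. The formal charges on N6 and C10 are gone in `C/[C:10]([N:6](c1ccncc1)[CH3:3])=[CH:9]/[C:7](C)=[CH2:8]`, where N6 holds three single bonds: to C3, now a methyl carbon, to C10 and to the pyridine ring.

Open so far are the height of the barrier and the place of its summit. Unless something else is named, barriers are counted from the minimum at the reactant end of the path and given in electronic energy, in the gas phase, at B3LYP-D3(BJ)/def2-SVP. Throughout, by bond order is meant the Wiberg bond order in the IAO basis.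

Where does the transition state lie? The transition state is reached at 32% of the stretch of the path in which the bonds change. The atom to watch there is H8. Once 32% of the stretch of the path in which the bonds change lies behind, the electronic energy at B3LYP-D3(BJ)/def2-SVP in the gas phase has come to 2.0 kcal/mol above the minimum at the reactant end of the path; H8-C3 measures 1.59 Å (bond order 0.30), H8-C8 measures 1.24 Å (0.64).

How high is the climb to that saddle point? The calculation gives a 2.0 kcal/mol barrier at B3LYP-D3(BJ)/def2-SVP in the gas phase, in electronic energy, above the minimum at the reactant end of the path, beside a 4.3 kcal/mol barrier at ωB97M-V/def2-TZVP//B3LYP-D3(BJ)/def2-SVP in the gas phase, in electronic energy, above the minimum at the reactant end of the path.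

How far have the two bonds to H8 changed at the transition state? The two forming and breaking bonds have made 27% of their change in bond order at the transition state, on average: by that measure (under 40% early, over 60% late) it is early; where it lies on the way, in per cent of the stretch, is another measure. The path runs in one stage.

Then the bonds to look at are H8-C3 and H8-C8. Once 99% of the stretch of the path in which the bonds change lies behind, the electronic energy at B3LYP-D3(BJ)/def2-SVP in the gas phase has come to 22.1 kcal/mol below the minimum at the reactant end of the path; H8-C3 measures 1.10 Å (bond order 0.90), H8-C8 measures 2.03 Å (0.04). The path goes on beyond the point at 99% of that stretch: the energy there is still 8.9 kcal/mol above the minimum at the product end of the path. Over the step as a whole, the calculation arrives at a -31.0 kcal/mol reaction energy at B3LYP-D3(BJ)/def2-SVP in the gas phase, in electronic energy, between the minima at the two ends of the path.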